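A: In `C[CH3:9].[H]/N=[C:7](/C)[N:6](C)C>>C[NH:6]C.[H]/N=[C:7](/C)[CH2:9]C`, which bonds have to be made and broken, and what barrier does the step carry?

B: C7-C9 and N6-H9 have to be made, and C9-H9 and N6-C7 have to be broken. The steps of one class all share one pattern of changing bonds between the same elements; in this step a carbon-carbon bond forms, a hydrogen-nitrogen bond forms, a carbon-hydrogen bond breaks and a carbon-nitrogen bond breaks; the members are steps that start from two molecules, taken from a public data set and computed anew. For the class it counts which bonds change and which of them share an atom, nothing else in the molecules; no member has more than 10 non-hydrogen atoms.

Take the two molecules in turn. One is ethane, `C[CH3:9]`: two carbons joined by a single bond, each carrying three hydrogens. C9 is one of those carbons, and H9 is one of its hydrogens. The other molecule, `[H]/N=[C:7](/C)[N:6](C)C`, is built around C7, which has three neighbours: a methyl group, a nitrogen that is double-bonded to C7 and carries one hydrogen, and N6, joined to C7 by a single bond. N6 carries two methyl groups and, as drawn, no hydrogen. At the saddle point the reacting atoms C7, N6, H9 and C9 form a ring of four atoms. The products are dimethylamine, `C[NH:6]C`, in which N6 now bears the former H9 beside its two methyl groups, and `[H]/N=[C:7](/C)[CH2:9]C`, in which C7 now bears an ethyl group, attached through C9, in place of the dimethylamino group.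

One level throughout, B3LYP-D3(BJ)/def2-SVP, gas phase, geometries and harmonic frequencies included; in this class two molecules meet at the saddle point; each barrier is taken from the separated molecules. At absolute zero the vibrations still hold energy, the zero-point energy; its change up to the saddle point corrects the electronic barrier. With zero-point energy the barrier of this step reads 79.6 kcal/mol, in electronic energy 81.1 kcal/mol: they differ by the correction, -1.5 kcal/mol. 130 steps of the class are counted: their median correction is -1.6 kcal/mol, and four of five run from -2.6 kcal/mol to -0.4 kcal/mol; this step's correction lies inside that range. A margin of 1.2 kcal/mol around the electronic barrier less 1.6 kcal/mol took in at least four in five of these steps: keep it for a further step. For this step the median correction gives 79.5 kcal/mol, the computed barrier 79.6 kcal/mol: a gap of 0.1 kcal/mol, inside the margin.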